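Two things stand unchanged on both sides of this step: the chelate that holds copper through its two phosphorus atoms, and the tail of the organic ligand, an amidine that ends in a saturated nitrogen ring bearing a diphenylmethyl group. All the chemistry lies between them, and the drawing sets it out: `[CuH:3]<-1<-2(<-[CH2:1]=[CH:4]1C/N=C/N1CCC(CC1)C(c1ccccc1)c1ccccc1)<-[P](C)(c1c(cccc1)[P]2(C)C)C>>[Cu:3]<-1([CH2:1][CH2:4]C/N=C/N2CCC(CC2)C(c2ccccc2)c2ccccc2)<-[P](C)(c2c(cccc2)[P]1(C)C)C`. What happens here is the shift of a hydride from copper to the inner carbon of a bound alkene. The ligands of Cu3 at the start include bis(dimethylphosphino)benzene. Besides that chelate, Cu3 carries H3 as a hydride and holds the terminal alkene C1-C4 side-on, with C1 the methylene end and C4 the carbon that bears the chain to the amidine. In the end drawing the hydride has left the metal, the alkene has become a saturated link, and copper holds C1 alone as an alkyl carbon, together with the same chelate. By the drawing, C4-H3 forms, and Cu3-H3 and Cu3-C4 break. A neural network potential named OrbMol v2 gave both energies and geometries; the potential was trained to reproduce ωB97M-V/def2-TZVPD, and geometries and energies carry a correction from a small network, which learned at that level from related steps but from none that leave copper on the end carbon. The drawing leaves three questions open. Which end of the alkene takes the hydrogen? The direction of addition was set by the drawing and not found by the calculation, and the direction that puts Cu3 on C4 is not covered here. Does the hydride go to another part of the molecule first? Whether the hydride would take another group of the molecule first was not examined. Which spin state carries the path? All three points were calculated with paired spins, as a singlet. The shape along the path comes next, starting at the metal. In the reactant form Cu3-H3 is 1.57 Å, at the saddle point 1.60 Å. Cu3-C4 is 2.16 Å in the reactant form and 2.11 Å at the saddle. On the organic side, in the reactant form C4-C1 is 1.36 Å, at the transition state 1.42 Å. C4-H3 is 1.64 Å in the transition structure. Bond lengths at the end are left out, as too few were checked. The energies come last. Numbers mean gas-phase electronic energy, measured from the starting minimum. The forward path has an activation barrier of 8.5 kcal/mol. A single initial conformer lies behind the barrier. The second minimum sits 11.9 kcal/mol below the first. The same transition state gives an activation barrier of 20.4 kcal/mol for the way back. Zero-point energy is missing from the electronic energies, and a hydrogen moves in this step. Only this one step of the cycle was calculated.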